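I start with the drawing: `C[N:9]1[C:2](=O)[CH2:1][C@H:6]1C1CCC1>>C[N:9]=[C:2]=O.C1CC([CH:6]=[CH2:1])C1`. N9 carries a methyl group. C2 carries the carbonyl oxygen. C1 is a plain methylene with two hydrogens. C6 carries one hydrogen and the cyclobutane ring. The carbonyl-bearing ring of `CN1C(=O)C[C@H]1C1CCC1` has four atoms.

As drawn, from left to right, this step is a [2+2] cycloreversion of a beta-lactam to an alkene and an isocyanate.

I write down the bond changes. Two bonds break, C1-C2 and C6-N9. In the drawing C1-C6 rises to a double bond. N9-C2 rises to a double bond as well. The cyclobutane ring and the methyl group stay as drawn.

I need my terms now. By bond order is meant the Wiberg bond order in the IAO basis, by charge the IAO charge, at B3LYP-D3(BJ)/def2-SVP.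

My questions are plain. Do the two breaking bonds go in one stage? Which one moves first? How far has each come at the transition state? Where does the charge go? How high is the climb?

I begin with the starting lengths, which are C1-C2 measuring 1.54 Å at the reactant end of the path and C6-N9 measuring 1.47 Å. At the saddle point the calculation has 1.72 Å for C1-C2 and 2.40 Å for C6-N9 at the transition state. Next I take the bond orders. The bond order of C1-C2 at the transition state, 0.62, is larger than that of C6-N9, 0.21. The remaining two ring bonds carry C1-C6 with a bond order of 1.27 at the transition state and N9-C2 with a bond order of 1.45.

Now I turn to progress. C1-C2 has covered 33% of the way to its product bond order. Likewise, C6-N9 has covered 79% of the way to its product bond order. That settles my question on sequence: along the path C6-N9 changes before C1-C2. And the number of stages? The path has a single stage. Where on the way does the structure stand? On average the two breaking bonds stand at 56% of their change in bond order at the transition state, and this is a central transition state.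

What moves at the saddle point? It has a single imaginary frequency of 314i cm-1. C1-C2 makes up 77% of the stretching of the two breaking bonds in the imaginary mode.

Next I follow the charge across the bond that opens. The calculation has -0.19 e on N9 at the reactant end of the path and -0.41 e on N9 at the transition state. For the carbon partner, the pair is 0.01 e on C6 at the reactant end of the path and 0.05 e on C6 at the transition state.

Now I need energies. Unless something else is named, an energy here is an electronic energy at ωB97M-V/def2-TZVP on geometries from B3LYP-D3(BJ)/def2-SVP in the gas phase and a barrier is counted from the minimum at the reactant end of the path. The climb comes out as a 55.0 kcal/mol barrier at ωB97M-V/def2-TZVP//B3LYP-D3(BJ)/def2-SVP in the gas phase, in electronic energy, above the minimum at the reactant end of the path. Where does the step end? The products stand at a 15.7 kcal/mol reaction energy at ωB97M-V/def2-TZVP//B3LYP-D3(BJ)/def2-SVP in the gas phase, in electronic energy, between the minima at the two ends of the path.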